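In `Fc1ccc(-c2cc[n:5]cc2)cc1.C[C:4](=[O:9])[O:1][OH:2]>>Fc1ccc(-c2cc[n+:5]([O-:2])cc2)cc1.C[C:4]([OH:9])=[O:1]`, N5-O2 and H2-O9 have to be made and O2-H2 and O2-O1 broken: what does this step look like, and how far is its barrier corrected?

As drawn, from left to right, this step is an oxidation of a pyridine at nitrogen to its N-oxide by a peracid.

Take the two molecules one at a time. The first, `Fc1ccc(-c2cc[n:5]cc2)cc1`, has a six-membered ring with N5 as its one nitrogen atom. N5 has two ring neighbours and carries no substituent. The ring carbon opposite N5 bears a phenyl ring, and that phenyl ring has a fluorine atom on the carbon opposite the link between the two rings. The second, `C[C:4](=[O:9])[O:1][OH:2]`, is built around C4, which carries a methyl group, a double bond to O9 and a single bond to O1. O1 is bonded in turn to O2, and O2 bears H2.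

Now the changes. N5-O2 forms, a new bond to the ring nitrogen. O2-O1 breaks, which parts O2 from the rest of the peracid. O2-H2 breaks in the same step, and H2-O9 forms, a new bond to the oxygen drawn double on C4. At C4 the drawing changes as well: C4-O9 drops to a single bond, and O1-C4 rises to a double bond. In the product `[O-:2][n+:5]1ccc(-c2ccc(F)cc2)cc1`, N5 bears O2 as a third neighbour, with a formal positive charge on N5 and a formal negative charge on O2. The other product, `C[C:4](=[O:1])[OH:9]`, is a carboxylic acid with the former H2 on O9.

One level throughout, B3LYP-D3(BJ)/def2-SVP, geometries and harmonic frequencies included; 298.15 K, ideal gases at 1 atm each; in this class two molecules meet at the saddle point; each barrier is taken from the separated molecules. To the electronic barrier are added the changes in zero-point energy and thermal enthalpy and the entropy term, which is minus the temperature times the change in entropy. The correction of +9.8 kcal/mol carries this step's electronic barrier, 12.2 kcal/mol, to the barrier in free energy, 22.0 kcal/mol. The entropy term alone comes to +9.9 kcal/mol: at the saddle point two molecules move as one unit, and free motion has turned into vibration. Four in five corrections among 58 counted steps of this class fall between +9.7 kcal/mol and +12.4 kcal/mol; the median is +10.2 kcal/mol; the step told here lies inside that range. Adding 10.2 kcal/mol to the electronic barrier of each of these steps gave the one in free energy to within 2.2 kcal/mol in at least four cases in five: the margin to keep. 12.2 kcal/mol plus 10.2 kcal/mol makes 22.4 kcal/mol; computed: 22.0 kcal/mol; the gap, 0.4 kcal/mol, lies inside the margin.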